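Let us put `[C@@H]1([CH:7]=[O:2])[NH:5][CH2:8]1` on the board next to `[C@@H]1([CH2:7][OH:2])[N:5]=[CH:8]1` and begin where the forecaster began. The forecaster pictured the step as the three-membered ring handing two hydrogens to the aldehyde group beside it. It reasoned that H5 would go to O2 as a proton and that H8 would go to C7 as a hydride. The forecaster argued that a new double bond inside a three-membered ring should cost a good deal of energy. It thought that the small rigid ring would offer both hydrogens to the carbonyl group at awkward angles. From these two thoughts the forecaster expected a very high barrier. The forecaster judged that an energetically costly step should have a transition state looking like the product. It assumed that the shift of H8 between the two carbons would be the hard event, and that H8 should sit closer to C7 than to C8. The forecaster reasoned that O2 would pull on H5 as C7 takes up the hydride. It thought that the distance for this proton would be long, so it expected N5-H5 to be only moderately stretched.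

What we can read off the drawing ourselves is short. C7-H8 and O2-H5 form, C8-H8 and N5-H5 break. C8-N5 rises to a double bond, and O2-C7 drops to a single bond. The reacting atoms form a ring of six at the saddle point.

The saddle point and the energies at ωB97X-D3/def2-TZVP are those of the data set of Grambow, Pattanaik and Green: electronic energies in the gas phase, each side as the set optimised it. The set checked that the motion of the imaginary mode fits the bonds that change and reports no path followed down from the saddle point. Bond orders (Wiberg, IAO basis) and IAO charges are ours, at B3LYP-D3(BJ)/def2-SVP on the set's geometries, as is any energy named at that level.

We take the hydride side of the picture to begin with. The optimised saddle point has C7-H8 at 1.28 Å at the transition state, against C7-H8 at 1.10 Å in the product. On this distance, the blind forecast of 1.30 Å for C7-H8 at the transition state came out 0.02 Å too long, which counts as a hit. Its partner on the ring carbon shows up as C8-H8 at 1.66 Å, set beside C8-H8 at 1.08 Å in the reactant.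

Now the proton side. Here we find N5-H5 at 1.14 Å at the transition state, where we had N5-H5 at 1.02 Å in the reactant. The blind forecast of 1.25 Å for N5-H5 at the transition state came out 0.11 Å too long, which counts as a hit. The oxygen partner stands as O2-H5 at 1.47 Å.

How far has each bond come in terms of bond order? For the two bonds to H8: C7-H8 has made 66% of its change in bond order, and C8-H8 has made 74% of its change in bond order. For the two bonds to H5: O2-H5 has made 29% of its change in bond order, and N5-H5 has made 29% of its change in bond order. Across both hydrogens, the four forming and breaking bonds have made 50% of their change in bond order on average. As to where that places the saddle point, the blind forecast that the transition state would be late does not hold: this is a central transition state.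

Let us finish with the energies. Between the two sides the data set has a reaction energy of 22.6 kcal/mol. The way back comes with a 65.4 kcal/mol reverse barrier above the product. In the forward direction we write down an 87.9 kcal/mol barrier above the reactant. For this height, the blind forecast of 85.0 kcal/mol for the barrier came out 2.9 kcal/mol too low.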